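Bonds to account for in `Clc1ccc([C:2]([CH:3]=[C:7]=[O:6])=[O:8])cc1.C[C:4]#[CH:10]>>C[c:4]1[o:8][c:2](-c2ccc(Cl)cc2)[cH:3][c:7](=[O:6])[cH:10]1`: O8-C4 and C7-C10 form, and no bond breaks outright. As drawn, from left to right, this step is a [4+2] cycloaddition of an alpha-oxoketene with an alkyne to a 4H-pyran-4-one.

Start with the ketene partner, `[O:6]=[C:7]=[CH:3][C:2](=[O:8])c1ccc(Cl)cc1`. Reading along its chain: C2 is a ketone carbon with its oxygen O8, C2 is bonded to C3, a carbon with one hydrogen, and C3 is double-bonded to C7, the ketene carbon, which carries O6. So the chain runs C2, C3, C7, with O8 on one end and O6 on the other. The para-chlorophenyl group is attached to C2, and it is the one substituent of this partner. C3 bears just its hydrogen, and C7 bears nothing beyond O6.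

The alkyne partner is propyne, `[CH:10]#[C:4]C`. C4 is the internal alkyne carbon and bears the methyl group. C10 is the end carbon and bears a hydrogen.

Now connect them. O8 bonds to C4, the methyl-bearing carbon, and C7 bonds to C10, the hydrogen-bearing one. O8 and C7 are the two ends of the four-atom unit O8, C2, C3, C7, and C4 and C10 are the two-atom unit that bridges them.

The product is `C[c:4]1[cH:10][c:7](=[O:6])[cH:3][c:2](-c2ccc(Cl)cc2)[o:8]1`. Its ring is six-membered and holds one oxygen. Walking round it: O8, C2, C3, C7, C10, C4, back to O8.

Bookkeeping for the bond orders, reading the drawn structures. O8-C2 starts as the ketone double bond and drops to a single bond in the ring. C2-C3 rises to a double bond. C3-C7 drops to a single bond. C4-C10 starts as the alkyne triple bond and ends as a ring double bond. C3 and C10 each keep their one hydrogen.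

In the product the para-chlorophenyl group is on C2, next to O8 and C3, and the methyl group is on C4, next to O8 and C10. So the two substituents flank the ring oxygen. C7, between C3 and C10, is the carbonyl carbon and carries O6.

Energies are electronic, at B3LYP-D3(BJ)/def2-SVP in the gas phase, counted from the complex of the two partners; how far a bond has come means the share made of its change in Wiberg bond order between the path's two ends. 17.5 kcal/mol up to the saddle point, -58.0 kcal/mol from end to end of the path. At the saddle point O8-C4 measures 2.35 Å (bond order 0.11) and C7-C10 measures 1.97 Å (bond order 0.40). The 244 steps of its class, computed alike, have a median of 24% for how far the two forming bonds have come at the saddle point, and eight of ten lie between 15% and 27%; here it is 24% on the mean: this step lies inside that span. These steps split at their median reaction energy, -58.4 kcal/mol: the more downhill half has its saddle points at a median of 23%, the other half at 25%: in this class the bonds have come less far at the saddle points of the more downhill steps; this step is of the less downhill half. Taken class by class, 154 classes computed alike: the classes' saddle points lie at a median of 26% in the third with the most downhill median reaction energies (-108.0 kcal/mol to -35.0 kcal/mol), 39% in the middle third, 51% in the third at the uphill end (-10.0 kcal/mol to +38.3 kcal/mol); this step's class, at -58.4 kcal/mol, belongs to the first third; for related steps textbooks know this direction, the more downhill the earlier the saddle point, as the Hammond postulate. Of every 100 steps of this step's class 0 have the bond in O8-C4's place further along at the saddle point, 67 the one in C7-C10's place, and in 33 the two are level or no call can be made; in this step C7-C10 is the further along. A next step of this step's class has 9 points to allow for around the class's median: eight of ten or more of its steps keep within that; less far the more downhill that next step is.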